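In `COC(=O)[N:5]=[N+:7]=[N-:3].C/[CH:9]=[CH:4]\C1OCCO1>>COC(=O)[N:5]1[N:7]=[N:3][C@@H:4](C2OCCO2)[C@H:9]1C`, two new bonds form, N5-C9 and N3-C4. Between atoms already joined, C9-C4 drops to a single bond and N5-N7 drops to a single bond. N5 carries the ester group, C4 the dioxolane ring and C9 the methyl group; N3 is the terminal nitrogen of the azide, and N7 stands between N3 and N5. The step drawn here, read from left to right, is a 1,3-dipolar cycloaddition of an azide to an alkene. On the way from these two molecules to the product the path crosses a saddle point, and there the reacting atoms form a ring of five atoms. That saddle point and the minima on both sides were optimised at B3LYP-D3(BJ)/def2-SVP in the gas phase; each further level below is a single point on those geometries.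

Two questions stand open. How high does the saddle point lie above the separated molecules at the level of the geometry, and how far does that number differ at the other levels? What does each level give for the energy of the step from reactants to product? Energies are given in electronic energy at B3LYP-D3(BJ)/def2-SVP in the gas phase and a barrier is counted from the separated molecules, unless something else is named. Reaching the saddle point takes a 10.8 kcal/mol barrier in electronic energy above the separated molecules at B3LYP-D3(BJ)/def2-SVP in the gas phase. Beyond the saddle point lies the product, and the step as drawn comes with a reaction energy of -33.6 kcal/mol in electronic energy between the separate, relaxed molecules of the two sides at B3LYP-D3(BJ)/def2-SVP in the gas phase.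

Next come two single points, each with a basis set other than that of the geometry's level. The first of the two assigns the saddle point an 18.5 kcal/mol barrier in electronic energy above the separated molecules at B3LYP/6-31G(d)//B3LYP-D3(BJ)/def2-SVP in the gas phase. The step as drawn carries a reaction energy of -26.1 kcal/mol in electronic energy between the separate, relaxed molecules of the two sides at B3LYP/6-31G(d)//B3LYP-D3(BJ)/def2-SVP in the gas phase. For the shift of the barrier, with B3LYP-D3(BJ)/def2-SVP as the reference, B3LYP/6-31G(d)//B3LYP-D3(BJ)/def2-SVP gives a barrier, counted from the separated molecules, that is 7.7 kcal/mol higher, in electronic energy in the gas phase. The second of the two assigns the saddle point a 16.6 kcal/mol barrier in electronic energy above the separated molecules at B3LYP-D3(BJ)/def2-TZVP//B3LYP-D3(BJ)/def2-SVP in the gas phase. For the step as drawn, this single point yields a reaction energy of -24.6 kcal/mol in electronic energy between the separate, relaxed molecules of the two sides at B3LYP-D3(BJ)/def2-TZVP//B3LYP-D3(BJ)/def2-SVP in the gas phase. On the shift, with B3LYP-D3(BJ)/def2-SVP as the reference, B3LYP-D3(BJ)/def2-TZVP//B3LYP-D3(BJ)/def2-SVP gives a barrier, counted from the separated molecules, that is 5.8 kcal/mol higher, in electronic energy in the gas phase.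

The functional changes in the next single point, where the basis set of the geometry's level stays in place. On this single point the saddle point takes an 11.4 kcal/mol barrier in electronic energy above the separated molecules at PBE0-D3(BJ)/def2-SVP//B3LYP-D3(BJ)/def2-SVP in the gas phase. The step as drawn has a reaction energy of -41.0 kcal/mol in electronic energy between the separate, relaxed molecules of the two sides at PBE0-D3(BJ)/def2-SVP//B3LYP-D3(BJ)/def2-SVP in the gas phase. With B3LYP-D3(BJ)/def2-SVP as the reference, PBE0-D3(BJ)/def2-SVP//B3LYP-D3(BJ)/def2-SVP moves the barrier, counted from the separated molecules, by no more than 0.6 kcal/mol, in electronic energy in the gas phase: the two values count as about the same.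

The final single point differs from the geometry's level in both functional and basis set. It assigns the saddle point an 18.4 kcal/mol barrier in electronic energy above the separated molecules at ωB97X-D/6-311+G(d,p)//B3LYP-D3(BJ)/def2-SVP in the gas phase. The step as drawn receives a reaction energy of -34.9 kcal/mol in electronic energy between the separate, relaxed molecules of the two sides at ωB97X-D/6-311+G(d,p)//B3LYP-D3(BJ)/def2-SVP in the gas phase. With B3LYP-D3(BJ)/def2-SVP as the reference, ωB97X-D/6-311+G(d,p)//B3LYP-D3(BJ)/def2-SVP gives a barrier, counted from the separated molecules, that is 7.6 kcal/mol higher, in electronic energy in the gas phase.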